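Given only the two rings, a forecaster's first thought would go to one sulfur atom and one carbon-chlorine bond. The step as drawn is `C1CC[S:5]C1.C1CC[CH:8]([Cl:2])C1>>C1CC[S+:5]([CH:8]2CCCC2)C1.[Cl-:2]`. The step drawn here, read from left to right, is a bimolecular alkylation of a sulfide by an alkyl halide to a sulfonium salt. Partner A is `C1CC[S:5]C1`, which bears S5, and partner B is `[Cl:2][CH:8]1CCCC1`, which bears Cl2 and C8. Both rings have five members. The bond S5-C8 forms and C8-Cl2 breaks, and the right side carries a positive charge on S5 beside a free chloride ion.

What should the barrier be? The forecaster reasoned that S5 would attack C8 from the side opposite Cl2. It argued that sulfur should be soft and polarizable, with moderate power as an attacker on an alkyl carbon. The forecaster thought the ring around C8 should tolerate flattening reasonably well. It also thought chloride would be a moderate leaving group. The forecaster reasoned that the conversion of a neutral pair into an ion pair should add to the climb in electronic energy. From these points the forecaster inferred a figure for the barrier.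

How long should the two changing bonds be at the saddle point? The forecaster pictured C8-Cl2 stretched well past its equilibrium length. It expected S5-C8 to be still long there, compared with its length in the sulfonium product.

And where should the saddle point lie between the two ends? The forecaster reasoned that the long forming bond and the moderate leaving group should keep it from being strongly product-like. It concluded that the transition state would be central.

The saddle point of this step in the calculation has a single imaginary frequency of 301i cm-1. Along the path the bonds change in one stage. Of the stretching of the two forming and breaking bonds in the imaginary mode, S5-C8 makes up 49%, and of the stretching of the two forming and breaking bonds in the imaginary mode, C8-Cl2 makes up 51%.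

Now the forming bond. The optimised structure has S5-C8 at 2.73 Å at the transition state, and the forecast of 2.50 Å for S5-C8 came out 0.23 Å too short. The path ends with S5-C8 at 1.84 Å at the product end of the path.

The chlorine side is next. The path opens with C8-Cl2 at 1.86 Å at the reactant end of the path. In the computed geometry the saddle point holds C8-Cl2 at 2.57 Å at the transition state. The forecast of 2.40 Å for C8-Cl2 came out 0.17 Å too short.

Lengths are one measure, and the next is the bonding itself. By bond order is meant the Wiberg bond order in the IAO basis, by charge the IAO charge, at B3LYP-D3(BJ)/ma-def2-SVP (with p functions on hydrogen). At the saddle point the bonding stands at S5-C8 with a bond order of 0.27 at the transition state and C8-Cl2 with a bond order of 0.33. S5-C8 has made 28% of its change in bond order, and C8-Cl2 has made 64% of its change in bond order. On average the two forming and breaking bonds stand at 46% of their change in bond order, and the calculation adds a synchronicity of 0.61 at the transition state. The blind forecast that the transition state would be central holds: the transition state is central.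

What has moved between the partners by that point? Partner A has given up 0.21 e of charge at the transition state, and partner B has taken up 0.21 e of charge at the transition state.

Now the energies. Unless something else is named, an energy here is an electronic energy at ωB97M-V/def2-TZVP on geometries from B3LYP-D3(BJ)/ma-def2-SVP (with p functions on hydrogen) in a conductor-like polarizable continuum model of acetonitrile, and a barrier is counted from the complex of the two partners; the geometries were optimised in that medium too. On the cost of reshaping the two partners, the electronic distortion energy of partner B at B3LYP-D3(BJ)/ma-def2-SVP (with p functions on hydrogen) in a conductor-like polarizable continuum model of acetonitrile, 21.1 kcal/mol, is larger than that of partner A, 0.1 kcal/mol. Between the reshaped partners stands an electronic interaction energy of -10.0 kcal/mol between the two distorted partners at the transition state at B3LYP-D3(BJ)/ma-def2-SVP (with p functions on hydrogen) in a conductor-like polarizable continuum model of acetonitrile. The frontier orbitals come next: the gap from the HOMO of partner B to the LUMO of partner A at B3LYP-D3(BJ)/ma-def2-SVP (with p functions on hydrogen), 8.4 eV, is larger than the gap from the HOMO of partner A to the LUMO of partner B at B3LYP-D3(BJ)/ma-def2-SVP (with p functions on hydrogen), 6.3 eV.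

Next the medium. Going from the gas phase to a conductor-like polarizable continuum model of acetonitrile at B3LYP-D3(BJ)/ma-def2-SVP (with p functions on hydrogen), both on the geometries optimised in a conductor-like polarizable continuum model of acetonitrile, in electronic energy, lowers the barrier, counted from the separated molecules, by 10.7 kcal/mol. For the step as a whole the calculation arrives at a -5.3 kcal/mol reaction energy in electronic energy between the minima at the two ends of the path at ωB97M-V/def2-TZVP//B3LYP-D3(BJ)/ma-def2-SVP (with p functions on hydrogen) in a conductor-like polarizable continuum model of acetonitrile.

How high is the climb itself? With the saddle point and the minima on both sides kept as optimised at B3LYP-D3(BJ)/ma-def2-SVP (with p functions on hydrogen), the barrier in electronic energy above the complex of the two partners in a conductor-like polarizable continuum model of acetonitrile comes to 15.6 kcal/mol at B3LYP-D3(BJ)/ma-def2-SVP (with p functions on hydrogen), 24.8 kcal/mol at M06-2X/def2-TZVP, 22.3 kcal/mol at PBE0-D3(BJ)/def2-TZVP, 24.4 kcal/mol at ωB97X-D/def2-TZVP and 24.1 kcal/mol at ωB97M-V/def2-TZVP. The blind forecast of 27.0 kcal/mol for the barrier in electronic energy above the complex of the two partners at ωB97M-V/def2-TZVP//B3LYP-D3(BJ)/ma-def2-SVP (with p functions on hydrogen) in a conductor-like polarizable continuum model of acetonitrile came out 2.9 kcal/mol too high.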